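`COC/[N:7]=[C:8](C)/[CH:6]=[C:3](/C)[O:2][C:9](C)=O`

The bonds to watch are N7-C9 and O2-C9 in `COC/[N:7]=[C:8](C)/[CH:6]=[C:3](/C)[O:2][C:9](C)=O>>COC[N:7](/[C:8](C)=[CH:6]\[C:3](C)=[O:2])[C:9](C)=O`: on the left C9 sits on O2, on the right it sits on N7. So N7-C9 forms and O2-C9 breaks, and C9 carries its methyl group and its carbonyl oxygen across. The chain between the two ends has to reorganise as well. C8-C6 rises to a double bond, C3-O2 rises to a double bond, N7-C8 drops to a single bond and C6-C3 drops to a single bond. The methoxymethyl group stays on N7 from start to finish.

As drawn, from left to right, this step is a 1,5-shift of an acyl group from oxygen to nitrogen.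

The saddle point and the minima on both sides were optimised at B3LYP-D3(BJ)/def2-SVP, and each further level here is a single point on those geometries. A synthetic chemist reading this wants plain answers. How high is the barrier to moving C9 across? How much energy separates the two sides? And how far do those two numbers differ from one level to the next?

Unless something else is named, an energy here is an electronic energy at B3LYP-D3(BJ)/def2-SVP in the gas phase, and a barrier is counted from the reactant at its lowest located minimum. For the climb, the calculation finds a barrier in electronic energy above the reactant at its lowest located minimum at B3LYP-D3(BJ)/def2-SVP in the gas phase that comes to 4.6 kcal/mol. The step as drawn comes with a reaction energy of -14.1 kcal/mol in electronic energy between the separate, relaxed molecules of the two sides at B3LYP-D3(BJ)/def2-SVP in the gas phase.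

Next comes PBE0-D3(BJ)/def2-SVP, which keeps the basis set of the geometry's own level. The climb here is a barrier in electronic energy above the reactant at its lowest located minimum at PBE0-D3(BJ)/def2-SVP//B3LYP-D3(BJ)/def2-SVP in the gas phase that comes to 2.9 kcal/mol. Beside it stands a reaction energy of -15.0 kcal/mol in electronic energy between the separate, relaxed molecules of the two sides at PBE0-D3(BJ)/def2-SVP//B3LYP-D3(BJ)/def2-SVP in the gas phase. In electronic energy in the gas phase, the change from B3LYP-D3(BJ)/def2-SVP to PBE0-D3(BJ)/def2-SVP//B3LYP-D3(BJ)/def2-SVP lowers the barrier, counted from the reactant at its lowest located minimum, by 1.7 kcal/mol.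

Then PBE0-D3(BJ)/def2-TZVP changes the basis set alone. The computed climb is a barrier in electronic energy above the reactant at its lowest located minimum at PBE0-D3(BJ)/def2-TZVP//B3LYP-D3(BJ)/def2-SVP in the gas phase that comes to 4.1 kcal/mol. The two sides are then set apart by a reaction energy of -13.4 kcal/mol in electronic energy between the separate, relaxed molecules of the two sides at PBE0-D3(BJ)/def2-TZVP//B3LYP-D3(BJ)/def2-SVP in the gas phase. In electronic energy in the gas phase, the change from B3LYP-D3(BJ)/def2-SVP to PBE0-D3(BJ)/def2-TZVP//B3LYP-D3(BJ)/def2-SVP moves the barrier, counted from the reactant at its lowest located minimum, by 0.5 kcal/mol, which counts as about the same.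

Two further levels use that same basis set, each with a different functional. The climb at the first of them is a barrier in electronic energy above the reactant at its lowest located minimum at M06-2X/def2-TZVP//B3LYP-D3(BJ)/def2-SVP in the gas phase that comes to 7.6 kcal/mol. With it goes a reaction energy of -11.9 kcal/mol in electronic energy between the separate, relaxed molecules of the two sides at M06-2X/def2-TZVP//B3LYP-D3(BJ)/def2-SVP in the gas phase. In electronic energy in the gas phase, the change from B3LYP-D3(BJ)/def2-SVP to M06-2X/def2-TZVP//B3LYP-D3(BJ)/def2-SVP raises the barrier, counted from the reactant at its lowest located minimum, by 3.1 kcal/mol.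

The climb at the second is a barrier in electronic energy above the reactant at its lowest located minimum at ωB97M-V/def2-TZVP//B3LYP-D3(BJ)/def2-SVP in the gas phase that comes to 7.0 kcal/mol. The two sides stand at a reaction energy of -12.2 kcal/mol in electronic energy between the separate, relaxed molecules of the two sides at ωB97M-V/def2-TZVP//B3LYP-D3(BJ)/def2-SVP in the gas phase. In electronic energy in the gas phase, the change from B3LYP-D3(BJ)/def2-SVP to ωB97M-V/def2-TZVP//B3LYP-D3(BJ)/def2-SVP raises the barrier, counted from the reactant at its lowest located minimum, by 2.4 kcal/mol.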